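I begin with what is drawn. The azide `C[Si](C)(C)N=[N+]=[N-]` meets the alkene `C/C=C\OC(F)(F)F`, and the reaction reads `C[Si](C)(C)[N:2]=[N+:8]=[N-:7].C/[CH:4]=[CH:6]\OC(F)(F)F>>C[Si](C)(C)[N:2]1[N:8]=[N:7][C@H:6](OC(F)(F)F)[C@@H:4]1C`. I go through the labels one at a time. N2 bears the trimethylsilyl group. N8 sits in the middle of the azide, and N7 is its terminal nitrogen. C4 bears the methyl group. C6 bears the trifluoromethoxy group through its oxygen. Two bonds form: N2-C4 and N7-C6. C4-C6 drops to a single bond, and so does N2-N8. The product is a ring of five atoms.

Now the partner reaction: `Clc1ccc([N:2]=[N+:8]=[N-:7])cc1.C/[CH:4]=[CH:6]\OC(F)(F)F>>C[C@@H:4]1[N:2](c2ccc(Cl)cc2)[N:8]=[N:7][C@@H:6]1OC(F)(F)F`. The alkene stays the same. The group on N2 is now 4-chlorophenyl. I note where the change sits: directly on an atom that takes on a new bond. That is as close to the reaction as a change can be.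

From the structures one would expect this group to matter. The forecaster reasoned that the alkene would act as the electron-giving partner. It expected the barrier to depend mainly on how electrophilic N2 would be. The forecaster argued that the 4-chlorophenyl group would draw electron density out of the azide and would lower its accepting orbital. The forecaster thought that the trimethylsilyl group would push electron density into the azide and would leave N2 less electrophilic. The forecaster expected the 4-chlorophenyl member to have the lower barrier, and it guessed a size for the gap.

The setting, unless another is named: electronic energy, ωB97M-V/def2-TZVP//B3LYP-D3(BJ)/def2-SVP, the gas phase, with a barrier measured from the complex of the two partners. On the order of the two members, the blind forecast that the 4-chlorophenyl member would have the lower barrier holds: the barrier in electronic energy above the complex of the two partners at ωB97M-V/def2-TZVP//B3LYP-D3(BJ)/def2-SVP in the gas phase for the trimethylsilyl member, 30.4 kcal/mol, is higher than that for the 4-chlorophenyl member, 28.0 kcal/mol. As for the size, the blind forecast of 2.5 kcal/mol for the gap by which the 4-chlorophenyl member would lie below the other, both barriers taken in electronic energy above the complex of the two partners at ωB97M-V/def2-TZVP//B3LYP-D3(BJ)/def2-SVP in the gas phase, came out 0.1 kcal/mol too large, which counts as a hit. Member against member, the barrier in electronic energy above the complex of the two partners at ωB97M-V/def2-TZVP//B3LYP-D3(BJ)/def2-SVP in the gas phase of the 4-chlorophenyl member lies 2.4 kcal/mol below that of the trimethylsilyl member.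

I also want the energies from the geometry step. The trimethylsilyl member has a 27.0 kcal/mol barrier in electronic energy above the complex of the two partners at B3LYP-D3(BJ)/def2-SVP in the gas phase for the trimethylsilyl member. The 4-chlorophenyl member has a 23.9 kcal/mol barrier in electronic energy above the complex of the two partners at B3LYP-D3(BJ)/def2-SVP in the gas phase for the 4-chlorophenyl member.

On to the transition states. The changed group stands on N2. The next bond to ask about is N2-C4. N2-C4 at the transition state of the trimethylsilyl member, 2.11 Å, is shorter than that bond at the transition state of the 4-chlorophenyl member, 2.18 Å. I want its progress as well. By bond order is meant the Wiberg bond order in the IAO basis, at B3LYP-D3(BJ)/def2-SVP. In the calculation, N2-C4 stands at 38% of its change in bond order at the transition state of the trimethylsilyl member, and N2-C4 stands at 33% of its change in bond order at the transition state of the 4-chlorophenyl member.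

Then the other new bond, N7-C6, at the far end of the azide. The two members are about the same in the N7-C6 distance and the share of its change in bond order that N7-C6 has made, all at the transition state. I set the two new bonds against each other, one member at a time. For the silyl azide, N2-C4 at the transition state of the trimethylsilyl member, 2.11 Å, and N7-C6, 2.10 Å, are about the same, and N7-C6 and N2-C4 are about equally far along at the transition state of the trimethylsilyl member. For the aryl azide, N2-C4 at the transition state of the 4-chlorophenyl member, 2.18 Å, is longer than N7-C6, 2.09 Å. On the position along the path, the transition state is early in both members.

Where does the step end? The reaction energy in electronic energy between the minima at the two ends of the path at ωB97M-V/def2-TZVP//B3LYP-D3(BJ)/def2-SVP in the gas phase for the 4-chlorophenyl member, -23.2 kcal/mol, is lower than that for the trimethylsilyl member, -19.2 kcal/mol.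

Does the N2-C4 distance at the transition state go along with the barrier here?

In this pair the lower barrier in electronic energy above the complex of the two partners at ωB97M-V/def2-TZVP//B3LYP-D3(BJ)/def2-SVP in the gas phase goes with the longer N2-C4 distance at the transition state.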